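Student: What happens, bond by bond, when this propyl-substituted oxetane throws out dihydrogen from the carbon next to its oxygen, and how high is the climb?

Tutor: Start with the drawing, `CCCC1C[O:6][CH2:9]1>>CCC[C@H]1C[O+:6]=[C-:9]1.[H][H]`. The reactant `CCCC1C[O:6][CH2:9]1` is a four-membered ring made of one oxygen and three carbons. C9 is a ring methylene. On one side it is bonded to the ring oxygen O6, on the other to the ring carbon that carries the propyl chain. H9a and H9b both sit on C9. In the product the two hydrogens have left as a molecule of their own, so H9a-H9b forms, C9-H9a breaks and C9-H9b breaks. C9 is then drawn with a negative formal charge and O6 with a positive one, and C9-O6 rises to a double bond. The reacting atoms C9, H9a and H9b make a ring of three atoms at the transition state. The propyl chain and the other ring methylene keep their bonds.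

What would one expect from the structures alone? The forecaster reasoned that two carbon-hydrogen bonds are given up for one bond between the hydrogens, so the product should lie high above the ether even with support from the lone pair of the neighbouring oxygen. It reasoned that the transition state would therefore be late, and that the barrier should stand only a little above the reaction energy. The forecaster argued that eliminations of this three-centre kind are rarely symmetric, so it expected C9-H9a to change before C9-H9b. It still expected a smooth passage over one transition state, that is, a path in one stage.

Now let us walk along the path. Two conventions are needed for that: the level is B3LYP-D3(BJ)/def2-SVP in the gas phase and the energies are given in electronic energy, unless something else is named; a barrier is counted from the minimum at the reactant end of the path. Also, the bond orders are of Wiberg's kind, in the IAO basis and the charges are IAO charges.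

Look at the three-atom ring on the way up and compare the two distances from C9 to its hydrogens with the distance between the hydrogens: at 28% of the stretch of the path in which the bonds change the electronic energy at B3LYP-D3(BJ)/def2-SVP in the gas phase is 82.6 kcal/mol above the minimum at the reactant end of the path, with H9a-H9b at 1.17 Å (bond order 0.16), C9-H9a at 1.15 Å (0.78), C9-H9b at 1.75 Å (0.65).

Next comes the top of the path. The calculation gives an 86.1 kcal/mol barrier in electronic energy above the minimum at the reactant end of the path at B3LYP-D3(BJ)/def2-SVP in the gas phase. On the same geometry the calculation also gives a 90.1 kcal/mol barrier in electronic energy above the minimum at the reactant end of the path at ωB97M-V/def2-TZVP//B3LYP-D3(BJ)/def2-SVP in the gas phase. On the height, the blind forecast of 87.0 kcal/mol for the barrier in electronic energy above the minimum at the reactant end of the path at B3LYP-D3(BJ)/def2-SVP in the gas phase came out 0.9 kcal/mol too high, which counts as a hit.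

Where on the path does that top lie? According to the calculation, the transition state comes at 40% of the stretch of the path in which the bonds change. On its position, the blind forecast that the transition state would be late does not hold: judged by how far the bond changes have come, the transition state is central.

Do the three bonds change one by one? The calculation locates each of them: C9-H9b reaches half of its change at 41% of the stretch of the path in which the bonds change, C9-H9a reaches half of its change at 47% of that stretch, and H9a-H9b reaches half of its change at 48% of that stretch. For the saddle point itself the calculation finds that C9-H9a and H9a-H9b are about equally far along at the transition state. On the sequence, the blind forecast that C9-H9a would change before C9-H9b along the path has the numbers leaning against it: they put C9-H9b ahead, though not by enough on every measure for a firm call.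

Now look beyond the top, where the pair of hydrogens is leaving C9, and read the same three distances again: at 75% of the stretch of the path in which the bonds change the electronic energy at B3LYP-D3(BJ)/def2-SVP in the gas phase is 79.6 kcal/mol above the minimum at the reactant end of the path, with H9a-H9b at 0.80 Å (bond order 0.81), C9-H9a at 1.71 Å (0.17), C9-H9b at 2.35 Å (0.14).

What remains is the form of the whole path, and there the blind forecast that the path would run in one stage holds: the path has a single stage.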